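The groups on and next to the reacting atoms can be read off the drawn reaction, `CC(C)Oc1ccc[c:5]([N+:7]#[C-:6])c1>>CC(C)Oc1ccc[c:5]([C:6]#[N:7])c1`. As drawn, from left to right, this step is a rearrangement of an isocyanide to a nitrile. The reactant is a benzene ring with two substituents, an isopropoxy group and an isocyano group. The ring has six carbon atoms, of which four bear hydrogen. The two substituents stand meta to each other, with one hydrogen-bearing ring carbon between them. The isopropoxy group is attached to the ring through its oxygen atom, and that oxygen carries a carbon atom bearing two methyl groups. The ring atom C5 bears the isocyano group through N7. N7 is bonded to C5 and to C6, and C6 is the terminal atom of the group, bonded to N7 alone. The drawing gives N7 a formal positive charge and C6 a formal negative charge, and it joins these two atoms by a triple bond. Both ring neighbours of C5 bear hydrogen, so neither position next to this carbon has a substituent. One of those neighbours lies between C5 and the oxygen-bearing ring carbon, which places the isopropoxy group two ring bonds away from C5. In the product, C5 bears a cyano group through C6. C6 is now bonded to C5 and to N7, and N7 is the terminal atom, bonded to C6 alone. The product structure carries no formal charges. Between the two drawings, C5-C6 forms and C5-N7 breaks, so one bond forms and one bond breaks, and both of them are bonds of C5. The carbon-nitrogen triple bond is drawn on both sides, so the drawn structures show no change in its bond count. The reacting atoms are therefore C5, C6 and N7, and no other atom changes a bonded neighbour. The benzene ring, its four hydrogen atoms and the isopropoxy group are drawn alike on both sides. The reactant is a single molecule, as is the product, and the two are isomers. A bond's progress is the share made of its change in Wiberg bond order from end to end of the path; the energies, electronic, in the gas phase, at B3LYP-D3(BJ)/def2-SVP, count from the minimum at the reactant end of the path. 42.1 kcal/mol is the barrier, -19.3 kcal/mol the reaction energy. The saddle point in numbers: C5-C6 1.64 Å (bond order 0.69) and C5-N7 1.79 Å (bond order 0.44). At the saddle point the two forming and breaking bonds have come 61% of their way on the mean; its class, 195 steps computed alike, has a median of 61%, with eight of ten from 53% to 62%: this step lies at that median. Its class beside two others computed alike, in the order of their median reaction energies; each gives that median and the median of how far the bonds have come at the saddle points: a Diels-Alder reaction with an alkyne as the dienophile, 78 steps: -54.9 kcal/mol, 29%; this step's class, 195 steps: -19.3 kcal/mol, 61%; an electrocyclic ring opening of a cyclobutenone to a vinylketene, 632 steps: -1.5 kcal/mol, 59%. A next step of this step's class has 8 points to allow for around the class's median: eight of ten or more of its steps keep within that.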